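Take the step as drawn: `N#Cc1ccc([C:9](=[O:2])[N-:4][N+:1]#[C:3]c2ccccc2)cc1>>N#Cc1ccc(-[c:9]2[o:2][c:3](-c3ccccc3)[n:1][n:4]2)cc1`. C9 is a carbonyl carbon, double-bonded to O2, and it carries a benzene ring with a cyano group para to C9. Its other neighbour is N4, which bears a formal negative charge. N4 is bonded to N1, which bears a formal positive charge, and N1 is triple-bonded to C3. C3 carries a plain phenyl ring. The step drawn here, read from left to right, is a ring closure of an N-acyl nitrile imine to a 1,3,4-oxadiazole. The bond drawn as new is C3-O2, which joins the carbonyl oxygen to the carbon at the other end of the chain. The product `N#Cc1ccc(-c2nnc(-c3ccccc3)o2)cc1` has a five-membered ring of one oxygen, two nitrogens and two carbons, and it bears no formal charges.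

What has to be known before anyone quotes a barrier for this step? Which energy is meant, counted from which point, and at which level? Does the figure move when the count starts elsewhere? Does it move when the same structures go to another level?

The terms come next: the level is ωB97M-V/def2-TZVP//B3LYP-D3(BJ)/def2-SVP in the gas phase and the energies are given in electronic energy, unless something else is named; a barrier is counted from the reactant at its lowest located minimum. Closing the ring costs a 5.4 kcal/mol barrier in electronic energy above the reactant at its lowest located minimum at ωB97M-V/def2-TZVP//B3LYP-D3(BJ)/def2-SVP in the gas phase.

What about the starting point? The reactant is one molecule, with no partner to be separated from, so a count from separated molecules has no meaning here. The minimum at the reactant end of the path is a starting point of its own, and a sceptic asks for it separately. The step then shows a 5.4 kcal/mol barrier in electronic energy above the minimum at the reactant end of the path at ωB97M-V/def2-TZVP//B3LYP-D3(BJ)/def2-SVP in the gas phase.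

Now the level. What does each method in hand make of the height?

Keeping the structures of the saddle point and of the minima on both sides as B3LYP-D3(BJ)/def2-SVP gave them, the barrier in electronic energy above the reactant at its lowest located minimum in the gas phase is 6.8 kcal/mol at B3LYP-D3(BJ)/def2-SVP, 4.8 kcal/mol at B3LYP-D3(BJ)/6-31G(d), 8.7 kcal/mol at M06-2X/def2-TZVP, 7.2 kcal/mol at PBE0-D3(BJ)/def2-SVP and 5.4 kcal/mol at ωB97M-V/def2-TZVP.

Each of these values needs a reference, and the obvious one is the level that produced the geometries. How far does each stand from it? Taking the first of them, in electronic energy in the gas phase, the change from B3LYP-D3(BJ)/def2-SVP to B3LYP-D3(BJ)/6-31G(d)//B3LYP-D3(BJ)/def2-SVP lowers the barrier, counted from the reactant at its lowest located minimum, by 2.0 kcal/mol. For the second, in electronic energy in the gas phase, the change from B3LYP-D3(BJ)/def2-SVP to M06-2X/def2-TZVP//B3LYP-D3(BJ)/def2-SVP raises the barrier, counted from the reactant at its lowest located minimum, by 1.9 kcal/mol. For the third, in electronic energy in the gas phase, the change from B3LYP-D3(BJ)/def2-SVP to PBE0-D3(BJ)/def2-SVP//B3LYP-D3(BJ)/def2-SVP moves the barrier, counted from the reactant at its lowest located minimum, by 0.5 kcal/mol, which counts as about the same.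

Where does the step lead? What remains to be asked is how much energy separates the two ends. The path carries a reaction energy of -31.1 kcal/mol in electronic energy between the minima at the two ends of the path at B3LYP-D3(BJ)/def2-SVP in the gas phase. The step has a reaction energy of -39.3 kcal/mol in electronic energy between the minima at the two ends of the path at ωB97M-V/def2-TZVP//B3LYP-D3(BJ)/def2-SVP in the gas phase.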